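Problem. A methyl ketone that carries a vinyl carbamate group on its carbonyl carbon splits into ketene and a vinyl carbamate: `C=[C:4](OC(N)=O)[C:3](=O)[CH3:5]>>O=[C:3]=[CH2:5].C=[CH:4]OC(N)=O`. How high is the barrier, and where between the two sides does the saddle point sit? Bond orders (Wiberg, IAO basis) and IAO charges are ours, at B3LYP-D3(BJ)/def2-SVP on the geometries of the RGD1 data set. The saddle point and the energies are that set's own: electronic energies at B3LYP-D3/TZVP in the gas phase, each side as the set optimised it, each molecule on its own. The set assigned the saddle point to this reaction with a trained classifier, and it reports no path followed from it at a DFT level.

Solution. Read the structures as drawn. In the reactant, H5 sits on the methyl carbon C5, and the carbonyl carbon C3 is bonded to both C5 and the vinyl carbon C4. In the products, the former H5 is on C4. C4-H5 forms, C5-H5 breaks and C4-C3 breaks. The reacting atoms C3, C4, C5 and H5 make a ring of four atoms at the transition state.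

The forecaster reasoned that a hydrogen handed over within so small a ring should suffer from poor orbital overlap, so that the barrier should be high. It thought that the carbamate oxygen on C4 would make this carbon somewhat readier to take up the hydrogen, and that this help would be slight. The forecaster expected the cleavage of the carbon-carbon bond to be late at the saddle point and the hydrogen transfer to be intermediate, with the new bond to hydrogen still long.

What does the climb cost? The calculation finds a barrier of 81.9 kcal/mol above the reactant. The blind forecast of 68.0 kcal/mol for the barrier came out 13.9 kcal/mol too low. Next comes a reaction energy of 24.2 kcal/mol. The way back has a reverse barrier above the separate products that comes to 57.7 kcal/mol.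

Now the geometry. The optimised saddle point shows 1.37 Å for C4-H5 and 1.65 Å for C5-H5 and 1.74 Å for C4-C3 at the transition state. On the new bond to hydrogen: the forecast of 1.42 Å for C4-H5 came out 0.05 Å too long, which counts as a hit. For the bond between C4 and the carbonyl carbon, the forecast of 2.10 Å for C4-C3 came out 0.36 Å too long.

How far has each bond changed? In bond-order terms, C5-H5 has made 73% of its change in bond order, while C4-H5 has made 42% of its change in bond order and C4-C3 has made 38% of its change in bond order. Over all three, the three forming and breaking bonds have made 51% of their change in bond order on average, and the saddle point is central.

The answer: a barrier of 81.9 kcal/mol above the reactant at B3LYP-D3/TZVP; a central transition state.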